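Two bonds have to break in `C[Si](C)(C)Oc1c[c:7]2c(cc1F)[c:3]([C:1](=[O:9])[O-:8])[n:5][o:4]2>>C[Si](C)(C)Oc1c[c:7]([O-:4])c([C:3]#[N:5])cc1F.[C:1](=[O:9])=[O:8]`: C1-C3 and N5-O4. The step drawn here, read from left to right, is a Kemp decarboxylation, in which a 1,2-benzisoxazole-3-carboxylate loses carbon dioxide as the N-O bond breaks, drawn as one step. The reactant holds a five-membered ring fused to a benzene ring, and that benzene ring also bears a fluorine atom and a trimethylsilyloxy group on neighbouring carbons. C3 is bonded to the carboxylate carbon C1 and drawn double to N5, while O4 links N5 to the benzene carbon C7. In the products, C3-N5 is drawn as the triple bond of the cyano group, O4 is an anionic oxygen on C7, C1-O8 has risen from a single to a double bond, and C1 has left with O8 and O9 as carbon dioxide. The anionic oxygen of the reactant is O8. Do the two bonds go in one stage, and in which sequence?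

The starting structure has C1-C3 measuring 1.53 Å at the reactant end of the path and N5-O4 measuring 1.41 Å. The optimised saddle point, which has a single imaginary frequency of 407i cm-1, shows 1.81 Å for C1-C3 and 2.12 Å for N5-O4 at the transition state. To compare the progress of the two bonds, a common measure is needed: the charges are IAO charges and the bond orders are of Wiberg's kind, in the IAO basis, at B3LYP-D3(BJ)/ma-def2-SVP (with p functions on hydrogen). By that measure, C1-C3 has made 46% of its change in bond order at the transition state, and N5-O4 has made 67% of its change in bond order. As for the sequence, along the path N5-O4 changes before C1-C3. Along the path the bonds change in one stage, with a synchronicity of 0.81 at the transition state. Where does this point lie between the two ends? The saddle point is central. The neighbouring bonds at this point have C3-N5 with a bond order of 2.13 at the transition state and O4-C7 with a bond order of 1.34.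

Which atom takes up charge as the ring opens? Attention turns to O4, and the path runs from O4 with a charge of -0.21 e at the reactant end of the path to O4 with a charge of -0.52 e at the transition state.

How high is the climb to this saddle point? What follows is electronic energy at ωB97M-V/def2-TZVP on geometries from B3LYP-D3(BJ)/ma-def2-SVP (with p functions on hydrogen) in a conductor-like polarizable continuum model of acetonitrile, with each barrier counted from the minimum at the reactant end of the path, wherever nothing else is named; the geometries were optimised in that medium too. The calculation gives a barrier that comes to 28.8 kcal/mol in electronic energy above the minimum at the reactant end of the path at ωB97M-V/def2-TZVP//B3LYP-D3(BJ)/ma-def2-SVP (with p functions on hydrogen) in a conductor-like polarizable continuum model of acetonitrile. Where does the step end? Carbon dioxide and the cyano phenoxide lie at a reaction energy that comes to -24.4 kcal/mol in electronic energy between the minima at the two ends of the path at ωB97M-V/def2-TZVP//B3LYP-D3(BJ)/ma-def2-SVP (with p functions on hydrogen) in a conductor-like polarizable continuum model of acetonitrile.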